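The forecaster could see the structures and the bonds that change, along with the level and the medium. It could see no number of the calculation: no energy, no length, no bond order.

What is drawn? The step is `COC(=O)C[S@:5](=[O:8])[S:7][CH:6](C)C>>COC(=O)C[S:5][OH:8].C[C:6](C)=[S:7]`. The step drawn here, read from left to right, is a syn elimination of a thiosulfinate over five centres, giving a thiocarbonyl compound and a sulfenic acid.

Which atoms take part? On the left, S5 carries O8, a methylene group leading to the ester group, and S7. S7 is bound to C6, and C6 carries two methyl groups and H6. H6-O8 forms, while H6-C6 and S7-S5 break. C6-S7 rises to a double bond, and S5-O8 drops to a single bond. In the sulfenic acid S5 carries O8, and O8 carries the former H6. At the transition state O8, S5, S7, C6 and H6 form a ring of five atoms.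

How high should the barrier be? The forecaster reasoned that a tertiary C6 would give up H6 easily. It expected the two methyl groups to stabilise the new carbon-sulfur double bond. The forecaster thought that the sulfur-sulfur bond would be long, weak and cheap to stretch. It expected the ring of five atoms to bring O8 close to H6. The ester group should have stayed remote, with a slight effect on the basicity of O8.

What should the saddle point look like? The forecaster pictured a cyclic transfer of H6 from C6 to O8. It expected H6-C6 to be clearly stretched. It expected S7-S5 to be stretched as well, from an already long start. The forecaster assumed that bond formation and cleavage would be balanced, and that the transition state would sit centrally.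

Where does the hydrogen stand in the computed structure? The path begins with H6-C6 at 1.10 Å at the reactant end of the path and arrives at H6-C6 at 1.34 Å at the transition state. The forecast of 1.35 Å for H6-C6 came out 0.01 Å too long, which counts as a hit. On the receiving side, the optimised saddle point has H6-O8 at 1.25 Å, and the path ends with H6-O8 at 0.99 Å at the product end of the path.

What of the sulfur-sulfur bond? The calculation opens with S7-S5 at 2.21 Å at the reactant end of the path and reaches S7-S5 at 2.62 Å at the transition state. The forecast of 2.55 Å for S7-S5 came out 0.07 Å too short, which counts as a hit. The saddle point also has an angle H6-C6-S7-S5 of 2° at the transition state.

What do the bonds themselves look like at that point? By bond order is meant the Wiberg bond order in the IAO basis, by charge the IAO charge, at B3LYP-D3(BJ)/def2-SVP. The new bond to hydrogen has a bond order of 0.43 for H6-O8 at the transition state. Of the two bonds that break, the bond order of H6-C6 at the transition state, 0.44, and that of S7-S5, 0.39, are about the same. Further round the ring, the saddle point has a bond order of 1.33 for C6-S7 at the transition state and a bond order of 1.11 for S5-O8.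

How far has each bond come? Bond by bond, H6-O8 stands at 55% of its change in bond order, H6-C6 stands at 51% of its change in bond order, and S7-S5 stands at 50% of its change in bond order. The three forming and breaking bonds have made 52% of their change in bond order on average, and the step has a synchronicity of 0.97 at the transition state. Along the path the bonds change in one stage. As for the place of the saddle point on the path, the blind forecast that the transition state would be central holds: this is a central transition state.

What happens on the atoms of the sulfinyl group? At the sulfur, the path begins with S5 with a charge of 0.95 e at the reactant end of the path and reaches S5 with a charge of 0.67 e at the transition state. Its oxygen partner shows O8 with a charge of -0.80 e at the reactant end of the path and then O8 with a charge of -0.64 e at the transition state. The travelling hydrogen shows H6 with a charge of 0.15 e at the reactant end of the path and then H6 with a charge of 0.24 e at the transition state.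

How high is the step? The setting, unless another is named: free energy (harmonic, 1 atm), ωB97M-V/def2-TZVP//B3LYP-D3(BJ)/def2-SVP, the gas phase, with a barrier measured from the minimum at the reactant end of the path. The balance of the whole step is a 1.9 kcal/mol reaction energy at ωB97M-V/def2-TZVP//B3LYP-D3(BJ)/def2-SVP in the gas phase, in free energy (harmonic, 1 atm), between the minima at the two ends of the path. The climb to the saddle point comes out as a barrier of 26.1 kcal/mol at ωB97M-V/def2-TZVP//B3LYP-D3(BJ)/def2-SVP in the gas phase, in free energy (harmonic, 1 atm), above the minimum at the reactant end of the path. The blind forecast of 27.0 kcal/mol for the barrier in free energy (harmonic, 1 atm) above the minimum at the reactant end of the path at ωB97M-V/def2-TZVP//B3LYP-D3(BJ)/def2-SVP in the gas phase came out 0.9 kcal/mol too high, which counts as a hit.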